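At the reactant end of the path two separate molecules lie side by side, with every bond still as drawn: `CC(=O)/[CH:8]=[N+:1](/C)[O-:3]` and `O=C[CH:4]=[CH2:9]`. In the former, the carbon C8 carries an acetyl group and is drawn with a double bond to N1. N1 bears a methyl group and a formal positive charge, and its neighbour O3 bears the formal negative charge. In the latter, C4 carries the aldehyde group and is drawn with a double bond to the methylene end C9. The product is `CC(=O)[C@H:8]1[N:1](C)[O:3][CH2:9][C@@H:4]1C=O`, a saturated ring of five atoms in which O3 is joined to C9 and C8 is joined to C4.

Reading reactants against product gives the list of changes. C8-C4 forms. O3-C9 forms. C8-N1 drops to a single bond, and C4-C9 drops to a single bond. The formal charges on N1 and O3 are gone in the product. At the transition state the reacting atoms form a ring of five atoms, and its shape is endo.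

The drawn structures leave several things open. Do the carbon-carbon bond and the carbon-oxygen bond close together or one after the other? Where on the path does the transition state lie? How high is the barrier?

Two conventions are needed for what comes next. For the bonds, by bond order is meant the Wiberg bond order in the IAO basis, by charge the IAO charge. For the energies, the level is B3LYP-D3(BJ)/def2-SVP in the gas phase and the energies are given in electronic energy, unless something else is named; a barrier is counted from the complex of the two partners.

The place to begin is the start of the stretch, and the things to look at there are the two gaps that have to close, from C8 to C4 and from O3 to C9. In the computed path, 4% into the stretch of the path in which the bonds change, the electronic energy at B3LYP-D3(BJ)/def2-SVP in the gas phase stands at 2.4 kcal/mol above the complex of the two partners; C8-C4 is 2.81 Å long (bond order 0.04), O3-C9 is 2.38 Å long (0.11).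

The next matter is the top of the profile and its place on the path. According to the calculation, the transition state comes at 50% of the stretch of the path in which the bonds change. Judged by how far the bond changes have come, the transition state is central. The height of this point comes out as a barrier of 11.5 kcal/mol in electronic energy above the complex of the two partners at B3LYP-D3(BJ)/def2-SVP in the gas phase. A single-point energy on the same geometry yields a barrier of 12.5 kcal/mol in electronic energy above the complex of the two partners at ωB97M-V/def2-TZVP//B3LYP-D3(BJ)/def2-SVP in the gas phase.

Beyond the top, the same two contacts are to be read again, each with its length and its bond order, beside the energy of the system. On the product side, 76% into the stretch of the path in which the bonds change, the electronic energy at B3LYP-D3(BJ)/def2-SVP in the gas phase stands at 3.4 kcal/mol above the complex of the two partners; C8-C4 is 2.03 Å long (bond order 0.59), O3-C9 is 1.53 Å long (0.85).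

There remains the question of the sequence of the two new bonds, and of whether the profile holds any further stage. As to the profile, the path has a single stage. As to the sequence, along the path C8-C4 lags behind O3-C9.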